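Which groups sit at the reacting atoms of `[CH:6]#[N+:3][CH2-:4].C[C:8]#[C:1]c1ccccc1Cl>>C[C:8]1=[C:1](c2ccccc2Cl)[CH:6]=[N:3][CH2:4]1`? The nitrile ylide has a carbon end on each side of N3, which carries the formal plus charge. C6 bears one hydrogen and is triple-bonded to N3, while C4 is a methylene end with the formal minus charge. The alkyne has a methyl group on C8 and a phenyl ring on C1, with a chlorine on the ring carbon next to the point of attachment.

As drawn, from left to right, this step is a 1,3-dipolar cycloaddition of a nitrile ylide to an alkyne.

Which bonds change? Two bonds form, C6-C1 and C4-C8, each joining an end of the ylide to a carbon of the alkyne. C1-C8, a triple bond in the alkyne, is a double bond in the product.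

What is new in the product? It has a five-membered ring of four carbons and one nitrogen, and it carries no formal charge. C6 now has a double bond to N3 in place of the triple bond, and C4 is a ring methylene.

The geometries come from B3LYP-D3(BJ)/def2-SVP; the barriers, electronic energies in the gas phase, count from the separated molecules. From B3LYP-D3(BJ)/def2-SVP to ωB97M-V/def2-TZVP this step's barrier goes from 7.7 kcal/mol to 10.4 kcal/mol: by +2.7 kcal/mol. Eight of ten of the 143 steps of its class computed alike show a move between +2.2 kcal/mol and +3.5 kcal/mol, with a median of +2.8 kcal/mol: this step lies inside that span. What carries over to a next step computed alike is the barrier at B3LYP-D3(BJ)/def2-SVP plus the class's median, with an allowance of 0.7 kcal/mol, as an estimate of the barrier at ωB97M-V/def2-TZVP: eight of ten or more of the counted steps lay inside. With nothing added this step's barriers at B3LYP-D3(BJ)/def2-SVP and at ωB97M-V/def2-TZVP lie 2.7 kcal/mol apart; the sum with the median, 10.5 kcal/mol, is 0.1 kcal/mol off, within the allowance. The 143 steps counted do not include this step.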